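`NC(=O)[CH2:3][N:7]1[CH2:9][CH2:1]1>>NC(=O)[CH2:3][CH2:1][N:7]=[CH2:9]`

As drawn, the reactant is a three-membered ring of one nitrogen and two methylene carbons, and the ring nitrogen carries a methylene group that leads to a primary amide. The product is an open chain that ends in a carbon-nitrogen double bond. C3-C1 forms, while C9-C1 and C3-N7 break.

Reactant end of the path, transition state, product end: in that order, the Wiberg orders (IAO basis, at B3LYP-D3(BJ)/def2-SVP) of the bonds that change: C3-C1 0.01, 0.51, 1.00; C9-C1 1.00, 0.92, 0.01; C3-N7 1.01, 0.40, 0.01; N7-C9 0.98, 1.11, 1.99.

C3-N7 joins the methylene group beside the amide to the ring nitrogen, and C9-C1 is the carbon-carbon bond of the small ring. In the calculation, at the transition state C3-N7, which breaks, has gone through 61% of its change in bond order, the most among the bonds that form or break, and C9-C1, which breaks, through 8%, the least.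

A synchronicity of 1 would mean that the bonds that form or break (C3-C1, C9-C1 and C3-N7) have all gone through the same share of their change in bond order at the transition state; it is 0.60, and the bonds that only change their order are not counted in it.

The transition state has a single imaginary frequency of 653i cm-1; of the stretching of the three forming and breaking bonds in that mode C3-C1 and C3-N7 make up the largest shares, 47% and 44%.

Again reactant end, transition state, product end of the path: the labelled atoms' IAO charges, at B3LYP-D3(BJ)/def2-SVP, in e: C1 -0.17, -0.15, -0.13; C9 -0.16, -0.12, -0.10; N7 -0.28, -0.43, -0.25; C3 -0.19, -0.17, -0.29.

N7 is the ring nitrogen of the reactant and the nitrogen of the double bond in the product, with the terminal methylene carbon C9 next to it on both sides of the drawing. By the computed charges, at the transition state N7 is more negative than at the reactant end of the path, by 0.15 e, and than at the product end, by 0.18 e.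

Reactant end of the path, transition state, product end: in that order, the sum of the Wiberg orders of the changing bonds that end at one atom: N7 (C3-N7 and N7-C9): 1.99, 1.51, 2.00, the transition state's the lowest of the three.

Lowest at the transition state, by 0.10 or more against both ends, in 95, neither lowest nor highest by that much in 5, highest in 0: that is how the sum of the orders of an atom's changing bonds stands in every 100 labelled atoms, in the steps computed for this set as this one was, that have two or more such bonds and are more negative at the transition state than at either end of the path; N7 is among the 95 with the lowest sum at the transition state.

The reacting atoms form a ring of four atoms at the transition state, through which the methylene group of the amide side passes from nitrogen to carbon. For this passage the calculation finds a barrier of 92.0 kcal/mol in electronic energy above the minimum at the reactant end of the path at ωB97M-V/def2-TZVP//B3LYP-D3(BJ)/def2-SVP in the gas phase.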